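`C[C:6]1(C)[C:7](=O)[O:5][C@@H:2]1c1ccoc1>>C[C:6](C)=[CH:2]c1ccoc1.O=[C:7]=[O:5]`

`C[C:6]1(C)[C:7](=O)[O:5][C@H:2]1c1ncco1>>C[C:6](C)=[CH:2]c1ncco1.O=[C:7]=[O:5]`

One class holds both reactions shown: taken from left to right as drawn, either one is a loss of carbon dioxide from a beta-lactone ([2+2] cycloreversion to an alkene).

The single change between the two structures is the group on C2: the 3-furyl member carries a 3-furyl group there, the oxazol-2-yl member an oxazol-2-yl group. The left-hand side of each reaction holds one molecule, built on a four-membered ring of three carbons and one oxygen. Within that ring, C2 is bonded to O5 and C6, and the carbonyl carbon C7 stands between C6 and O5. The right-hand side holds two molecules, an alkene and carbon dioxide. The bonds that change are the same in both reactions. C6-C7 breaks and C2-O5 breaks, and the ring is gone. C6-C2 rises to a double bond, which is the double bond of the alkene. O5-C7 rises to a double bond, which gives C7 its second doubly bonded oxygen in carbon dioxide. The varied group sits directly on an atom whose bonds change, on each side of the reaction. On the left-hand side it stands on the ring atom C2, and on the right-hand side it stands on C2 at one end of the alkene double bond.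

Lower means further towards the negative; at 1.0 kcal/mol or less apart, two reaction energies are too close to call; what is compared throughout is the electronic reaction energy at B3LYP-D3(BJ)/def2-SVP; the same structures, those optimised in the gas phase, are used in both media; a reaction energy is, for both members, the difference between the separate, relaxed molecules of the two sides, left-hand side subtracted from right-hand side.

The 3-furyl member has a reaction energy of -11.6 kcal/mol in the gas phase, the oxazol-2-yl member one of -17.0 kcal/mol: the oxazol-2-yl member is lower in reaction energy by 5.4 kcal/mol.

In a conductor-like polarizable continuum model of acetonitrile the reaction energy of the 3-furyl member is -9.3 kcal/mol and that of the oxazol-2-yl member -14.3 kcal/mol; the oxazol-2-yl member's reaction energy is the lower of the two, by 5.0 kcal/mol.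

Subtracting the 3-furyl member's reaction energy from the oxazol-2-yl member's gives the energy of a formal exchange: the oxazol-2-yl member's reaction forwards, the 3-furyl member's backwards.

As the medium changes, the 3-furyl member's reaction energy shifts by +2.3 kcal/mol, the oxazol-2-yl member's by +2.7 kcal/mol; that takes the difference from -5.4 kcal/mol to -5.0 kcal/mol: a change of 0.4 kcal/mol.

For 196 pairs from 106 reactions of the class, one reaction energy shifts by 2.7 kcal/mol and a pair's difference by 0.6 kcal/mol (median sizes); in eight pairs out of ten the difference changes by 1.0 kcal/mol at most; 140 pairs can be ranked in the gas phase, and in the conductor-like model of acetonitrile the ranking is unchanged in 120, reversed in none and lost, as too close, in 20; that count includes this pair.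

Given a further pair from this class, carry the difference in the gas phase over unchanged; eight times out of ten the difference in the conductor-like model of acetonitrile lies within 1.0 kcal/mol of that; the lower member stays the lower in 120 of 140 pairs that can be ranked; one reaction energy alone shifts by 2.7 kcal/mol in the median, at least double the 0.6 kcal/mol of a difference; the counts compare one setting with the other and give no verdict on the continuum model.

In this pair the difference changes by 0.4 kcal/mol, within the rule's 1.0 kcal/mol; the oxazol-2-yl member stays the lower member, in the gas phase and in the conductor-like model of acetonitrile.

How often such an estimate holds was counted on some computed cases of the class; for further cases it may hold less often.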